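What has to change between `O=[N+]([O-])/[CH:7]=[CH:6]\[O:3][CH2:8][CH:1]=[CH2:5]` and `O=[N+]([O-])[C@@H:7]([CH2:5][CH:1]=[CH2:8])[CH:6]=[O:3]`? One bond forms, C7-C5, and one bond breaks, O3-C8. Around them the drawn structures shuffle their double bonds. C6-O3 rises to a double bond and gives the aldehyde group, and C8-C1 rises to a double bond in the new allyl end. C7-C6 drops to a single bond, and C1-C5 drops to a single bond. The nitro group stays on C7 throughout, and C7 becomes a stereocentre in the product.

What shape does the saddle point take? The reacting atoms C7, C6, O3, C8, C1 and C5 form a ring of six atoms there, and it is a chair. Its geometry and those of the minima on both sides were optimised at B3LYP-D3(BJ)/def2-SVP; every other level named below is a single point on those same structures.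

Before any energy is quoted, a sceptic asks what the number refers to. Here the level is B3LYP-D3(BJ)/def2-SVP in the gas phase and the energies are given in electronic energy, unless something else is named; a barrier is counted from the reactant at its lowest located minimum.

How high is the climb from the reactant to this chair? The geometry's own level yields a barrier of 26.7 kcal/mol in electronic energy above the reactant at its lowest located minimum at B3LYP-D3(BJ)/def2-SVP in the gas phase. Is that number a property of the step, or of the level that produced it? A single point on the same structures returns a barrier of 30.6 kcal/mol in electronic energy above the reactant at its lowest located minimum at M06-2X/6-311+G(d,p)//B3LYP-D3(BJ)/def2-SVP in the gas phase. A further single point brings a barrier of 33.2 kcal/mol in electronic energy above the reactant at its lowest located minimum at ωB97X-D/def2-SVP//B3LYP-D3(BJ)/def2-SVP in the gas phase.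

And where does the product lie against the reactant? For the geometry's own level the answer is a reaction energy in electronic energy between the separate, relaxed molecules of the two sides at B3LYP-D3(BJ)/def2-SVP in the gas phase that comes to -16.5 kcal/mol. The second level has a reaction energy in electronic energy between the separate, relaxed molecules of the two sides at M06-2X/6-311+G(d,p)//B3LYP-D3(BJ)/def2-SVP in the gas phase that comes to -18.7 kcal/mol. The third has a reaction energy in electronic energy between the separate, relaxed molecules of the two sides at ωB97X-D/def2-SVP//B3LYP-D3(BJ)/def2-SVP in the gas phase that comes to -19.0 kcal/mol.

By how much does each barrier differ from the one at the geometry's own level? In electronic energy in the gas phase, the change from B3LYP-D3(BJ)/def2-SVP to M06-2X/6-311+G(d,p)//B3LYP-D3(BJ)/def2-SVP raises the barrier, counted from the reactant at its lowest located minimum, by 4.0 kcal/mol. In electronic energy in the gas phase, the change from B3LYP-D3(BJ)/def2-SVP to ωB97X-D/def2-SVP//B3LYP-D3(BJ)/def2-SVP raises the barrier, counted from the reactant at its lowest located minimum, by 6.6 kcal/mol.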